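`N#CC[C:3]#[N+:6][S-:7].COC[C:1](c1ncco1)=[O:5]>>COC[C@:1]1(c2ncco2)[S:7][N:6]=[C:3](CC#N)[O:5]1`

`FC(F)[C:3]#[N+:6][S-:7].COC[C:1](c1ncco1)=[O:5]>>COC[C@@:1]1(c2ncco2)[S:7][N:6]=[C:3](C(F)F)[O:5]1`

One class holds both reactions shown: taken from left to right as drawn, either one is a 1,3-dipolar cycloaddition of a nitrile sulfide to a carbonyl group.

In the cyanomethyl member and the difluoromethyl member alike, one molecule on the left-hand side is the same ketone: its carbonyl carbon C1 is double-bonded to O5 and carries a methoxymethyl group and an oxazole ring. The other molecule on the left-hand side is a nitrile sulfide, in which C3 is triple-bonded to N6, and N6, with a positive formal charge, is bonded to S7, with a negative formal charge. The right-hand side of each reaction is a single molecule that contains a new five-membered ring. The atoms of that ring, in order, are C1, S7, N6, C3 and O5. C3-O5 forms and S7-C1 forms, and these two new bonds close the ring. C3-N6, triple on the left-hand side, is a double bond on the right-hand side, and O5-C1 drops to a single bond. The formal charges on N6 and S7 are gone. The one group that is changed stands on C3: a methylene carrying a cyano group in the cyanomethyl member, a carbon carrying two fluorine atoms and a hydrogen in the difluoromethyl member. On the left-hand side this group is bonded directly to C3, the nitrile carbon. On the right-hand side it is bonded to that same atom, now a ring carbon between O5 and N6, and stands outside the ring. The changed group therefore sits, on both sides, on an atom whose bonds change.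

Neither kind of energy has structures of its own: structures and harmonic frequencies are those of B3LYP-D3(BJ)/def2-SVP; right-hand side less left-hand side, taken between the separate, relaxed molecules of the two sides: that is either member's reaction energy; lower means more negative or less positive, and a lower member is named only where the two differ by more than 1.0 kcal/mol; what is compared throughout is the reaction energy at B3LYP-D3(BJ)/def2-SVP in the gas phase; each free energy is that of ideal gases at 1 atm and 298.15 K; both reactions join two molecules into one; the entropy lost with the free motion of two molecules enters only the free energy, with a plus sign.

In electronic energy the cyanomethyl member shows a reaction energy of -37.9 kcal/mol, the difluoromethyl member one of -36.0 kcal/mol, so that the cyanomethyl member lies 1.9 kcal/mol lower.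

In free energy, -20.7 kcal/mol is computed as the reaction energy of the cyanomethyl member, -19.0 kcal/mol as that of the difluoromethyl member; the two differ by 1.7 kcal/mol, with the cyanomethyl member the lower.

The difference, the difluoromethyl member's reaction energy less the cyanomethyl member's, is itself a reaction energy: that of a formal exchange, the difluoromethyl member's reaction run forwards and the cyanomethyl member's run backwards.

Between electronic energy and free energy the shifts in reaction energy are +17.2 kcal/mol for the cyanomethyl member, +17.0 kcal/mol for the difluoromethyl member; the difference was +1.9 kcal/mol and becomes +1.7 kcal/mol: a change of 0.2 kcal/mol.

From 36 reactions of this class 38 pairs were formed and counted: a pair's difference changes by a median of 0.9 kcal/mol, against 16.7 kcal/mol for a reaction energy alone, both as sizes; in eight pairs out of ten the change is 1.1 kcal/mol or less; 31 pairs can be ranked in electronic energy, and in free energy the ranking is unchanged in 30, reversed in none and lost, as too close, in 1; that count includes this pair.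

For one more pair from the class, take the difference in free energy to be its value in electronic energy: within 1.1 kcal/mol of that value eight times out of ten; in 30 of the 31 ranked pairs the lower member stays the same; the 0.9 kcal/mol of a difference compares with 16.7 kcal/mol for a reaction energy on its own: at least double; the counts compare one setting with the other and give no verdict on the harmonic treatment.

This pair's own difference changes by 0.2 kcal/mol between the two settings, within the rule's 1.1 kcal/mol; the ranking is the same both times: the cyanomethyl member lies lower in electronic energy and in free energy.

How often such an estimate holds was counted on some computed cases of the class; for further cases it may hold less often.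

The electronic reaction energies are better taken from ωB97M-V/def2-TZVP, which on the same geometries gives -45.9 kcal/mol for the cyanomethyl member and -45.2 kcal/mol for the difluoromethyl member. By those values the two reaction energies are too close to rank. In free energy, by the same corrections as above, they become -28.7 kcal/mol for the cyanomethyl member and -28.2 kcal/mol for the difluoromethyl member, so there the two reaction energies are too close to rank.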